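`CO[C:1]1=[CH:8][C:6](=O)[C@@H:9]1C>>CO/[C:1]([CH:8]=[C:6]=O)=[CH:9]/C`

`CC(C)[C:1]1=[CH:8][C:6](=O)[C@H:9]1C>>CC(C)/[C:1]([CH:8]=[C:6]=O)=[CH:9]/C`

Each of the two reactions drawn here, read from left to right, is an electrocyclic ring opening of a cyclobutenone to a vinylketene.

The single change between the two structures is the group on C1: a methoxy group in the methoxy member, an isopropyl group in the isopropyl member. Each reactant is a cyclobutenone, a four-membered carbocycle with one ketone carbonyl and one carbon-carbon double bond. In both members the carbonyl carbon is C6, the ring double bond joins C1 to C8, and C9 carries a methyl group and a hydrogen. Both reactions break one bond, C6-C9, and form none, so the ring opens. C8-C1 drops to a single bond, while C1-C9 and C6-C8 each rise to a double bond. The varied group sits on C1, next to C9, an atom that loses a bond; C1 itself keeps both of its ring neighbours. The products are open-chain vinylketenes: C6 keeps its oxygen and is doubly bonded to C8, and C1 bears the methoxy or isopropyl group and is doubly bonded to C9.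

All barriers here are electronic energies in the gas phase; the zero of both barriers is the reactant at its lowest located minimum; the geometries come from B3LYP-D3(BJ)/def2-SVP for both levels; a gap is called only where it is larger than 1.0 kcal/mol. At B3LYP/def2-SVP the barrier is 28.2 kcal/mol for the methoxy member and 30.6 kcal/mol for the isopropyl member: the two lie 2.4 kcal/mol apart, and the methoxy member has the lower barrier. At B3LYP-D3(BJ)/def2-SVP one finds a barrier of 27.3 kcal/mol for the methoxy member and of 29.9 kcal/mol for the isopropyl member; the methoxy member's is the lower by 2.6 kcal/mol. The barriers move by -0.9 kcal/mol for the methoxy member and by -0.7 kcal/mol for the isopropyl member between B3LYP/def2-SVP and B3LYP-D3(BJ)/def2-SVP; with its sign, as the isopropyl member's barrier less the methoxy member's, the gap reads +2.4 kcal/mol and then +2.6 kcal/mol: a move of 0.2 kcal/mol. Among 350 counted pairs that 307 reactions of the class form, a gap moves by 0.3 kcal/mol in the median where a barrier moves by 0.6 kcal/mol (sizes alone), and by 0.7 kcal/mol or less in eight pairs of ten; counted over the 221 pairs whose gap is called at B3LYP/def2-SVP: the same order at B3LYP-D3(BJ)/def2-SVP in 211, the other order in none, too close to call in 10; the count holds this pair too. As for a further pair of this class, the estimate of the gap at B3LYP-D3(BJ)/def2-SVP is the gap at B3LYP/def2-SVP, to within 0.7 kcal/mol in eight cases of ten; a barrier by itself moves by 0.6 kcal/mol in the median, at least twice as far as a gap (0.3 kcal/mol); the 0.7 kcal/mol comes from the spread of the gaps' moves and holds nothing of the error of either level. With 0.2 kcal/mol, the move of this pair's gap lies within the 0.7 kcal/mol that eight of ten keep; the methoxy member has the lower barrier at B3LYP/def2-SVP and at B3LYP-D3(BJ)/def2-SVP alike: the order holds.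

How often such an estimate holds was counted on some computed cases of the class; for further cases it may hold less often.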